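`O=[C:3]=[CH:4]Br.CC(C)(C)OC[CH:6]=[O:7]>>CC(C)(C)OC[C@@H:6]1[C@H:4](Br)[C:3](=O)[O:7]1`

`O=[C:3]=[CH:4]F.CC(C)(C)OC[CH:6]=[O:7]>>CC(C)(C)OC[C@H:6]1[C@@H:4](F)[C:3](=O)[O:7]1`

The two reactions drawn here belong to one class: read from left to right, each is a [2+2] cycloaddition of a ketene with a carbonyl compound to a beta-lactone.

In both reactions the carbonyl partner is tert-butoxyacetaldehyde, with C6 as the aldehyde carbon and O7 as its oxygen; a methylene group joins C6 to the ether oxygen of the tert-butyl ether. The other partner is a monosubstituted ketene: C3 is its central carbon, double-bonded to its own oxygen and to C4, and C4 carries one hydrogen and a halogen. Two bonds form in each reaction: C4-C6 and C3-O7. Neither reaction breaks a bond as drawn. C4-C3 drops to a single bond, and C6-O7 drops to a single bond. The one group that differs is the halogen on C4: the bromo member has bromine there, the fluoro member fluorine. This group is bonded directly to C4, an atom of the new bond C4-C6, and stands next to C3. Each product is a beta-lactone with a four-membered ring. The ring runs from C3 through C4 and C6 to O7 and back to C3; C3 keeps its exocyclic oxygen as the lactone carbonyl, C4 bears the halogen, and C6 bears the tert-butoxymethyl side chain.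

Either member's barrier starts from the separated molecules; one set of geometries, from B3LYP-D3(BJ)/def2-SVP, serves both levels; at 1.0 kcal/mol or less a gap counts as too close to call; every barrier below is an electronic energy in the gas phase. At M06-2X/def2-TZVP the barrier is 19.1 kcal/mol for the bromo member and 12.1 kcal/mol for the fluoro member; the fluoro member's is the lower by 7.0 kcal/mol. The bromo member's barrier stands at 17.6 kcal/mol and the fluoro member's at 10.9 kcal/mol at ωB97M-V/def2-TZVP: the fluoro member has the lower barrier, by 6.7 kcal/mol. The bromo member's barrier moves by -1.5 kcal/mol from M06-2X/def2-TZVP to ωB97M-V/def2-TZVP, the fluoro member's by -1.2 kcal/mol; the gap between the two, counted as the fluoro member's barrier less the bromo member's, changes from -7.0 kcal/mol to -6.7 kcal/mol, by 0.3 kcal/mol. Over 461 counted pairs, made of 357 reactions of this class, the same change of level moves a barrier by 1.0 kcal/mol in the median and a pair's gap by 0.2 kcal/mol, sizes without sign; eight of ten gaps move by 0.6 kcal/mol or less; 335 of the pairs have a gap that is called at M06-2X/def2-TZVP: at ωB97M-V/def2-TZVP the order is kept in 322 of these, turned round in none and too close to call in 13; this pair is one of those counted. If a further pair of this class is in question, take the gap at M06-2X/def2-TZVP as the estimate of the gap at ωB97M-V/def2-TZVP, usually to within 0.6 kcal/mol; a barrier by itself moves by 1.0 kcal/mol in the median, at least twice as far as a gap (0.2 kcal/mol); these numbers leave aside how near either level comes to the truth. This pair's gap moves by 0.3 kcal/mol, within the allowance of 0.6 kcal/mol; the fluoro member has the lower barrier at M06-2X/def2-TZVP and at ωB97M-V/def2-TZVP alike: the order holds.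

How often such an estimate holds was counted on some computed cases of the class; for further cases it may hold less often.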